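The step as drawn is `C[C:6](=[S:3])[O:9][c:5]1ccc(C2CC2)cc1>>C[C:6]([S:3][c:5]1ccc(C2CC2)cc1)=[O:9]`, with a methyl group on C6 and a benzene ring on O9. The step drawn here, read from left to right, is a 1,3 shift of an aryl group from oxygen to sulfur in O-aryl thiono compounds. The reactant `C[C:6](=[S:3])[O:9][c:5]1ccc(C2CC2)cc1` has C6 bonded to three neighbours: the methyl carbon, S3 through a double bond, and O9 through a single bond. O9 has a second single bond, to C5, a carbon of the benzene ring. The ring position opposite C5 bears the cyclopropyl group. S3 has no neighbour other than C6 in the reactant, and C5 bears no hydrogen. On the way to the product `C[C:6](=[O:9])[S:3][c:5]1ccc(C2CC2)cc1`, C5-O9 breaks and C5-S3 forms; in the same step, O9-C6 rises to a double bond and C6-S3 drops to a single bond. C5 now bears sulfur, S3 links the benzene ring to C6, and O9 is a carbonyl oxygen with C6 as its one neighbour. Electronic energies in the gas phase, barriers from the reactant at its lowest located minimum; both levels on geometries from B3LYP-D3(BJ)/def2-SVP. The barrier of this step: 47.6 kcal/mol at M06-2X/def2-TZVP; 44.9 kcal/mol at ωB97M-V/def2-TZVP; the move, -2.7 kcal/mol. That move has a median of -2.6 kcal/mol in its class (253 steps computed alike) and runs from -2.8 kcal/mol to -2.4 kcal/mol in eight of ten: this step lies inside that span. On a next step computed alike the M06-2X/def2-TZVP barrier and the class's median together estimate the barrier that ωB97M-V/def2-TZVP would give, allowance 0.2 kcal/mol: eight of ten or more of the steps counted came within the allowance. The bare distance between this step's two barriers is 2.7 kcal/mol; once the median is added the distance is 0.1 kcal/mol (the sum: 45.0 kcal/mol): within the allowance. The 253 steps counted include this step.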